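Two bonds have to be made in `C/[CH:9]=[N+:6]1/CCC(=O)[N-:8]1.C1C[C:4](=[O:1])C1>>C[C@@H:9]1[N:6]2CCC(=O)[N:8]2[O:1][C:4]12CCC2`: C9-C4 and N8-O1. None has to be broken outright, yet C9-N6 drops to a single bond and C4-O1 drops to a single bond as well. Look at the left-hand partner, `C/[CH:9]=[N+:6]1/CCC(=O)[N-:8]1`. It is a five-membered ring holding two bonded nitrogens: N6 carries the formal plus charge, N8 carries the formal minus charge, and a ring carbonyl group stands next to N8. C9 is joined to N6 by a double bond and bears a methyl group. The other partner, `[O:1]=[C:4]1CCC1`, is a ketone in a four-membered ring, with C4 as its carbonyl carbon and O1 as its oxygen. What do the new bonds build? In the product, `C[C@@H:9]1[N:6]2CCC(=O)[N:8]2[O:1][C:4]12CCC2`, a new five-membered ring appears and the formal charges are gone. C4 now belongs to two rings.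

The step drawn here, read from left to right, is a 1,3-dipolar cycloaddition of an azomethine imine to a carbonyl group. This way round is one of two ways in which these two partners could add; calculation alone does not settle which way such partners take in an experiment.

So what is open? How high is the barrier of this step, and from which point do you count it? And what becomes of that number when you change the method?

To talk about energies you need a convention: the level is ωB97M-V/def2-TZVP//B3LYP-D3(BJ)/def2-SVP in the gas phase, the energies are given in electronic energy and a barrier is counted from the separated molecules, unless something else is named. How high is the saddle point, then? The calculation gives a 27.2 kcal/mol barrier at ωB97M-V/def2-TZVP//B3LYP-D3(BJ)/def2-SVP in the gas phase, in electronic energy, above the separated molecules.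

Is that all you can quote? Look at the reactant end of the path: the two partners also form a complex, a minimum of its own. Start from that minimum and the same saddle point presents a 38.4 kcal/mol barrier at ωB97M-V/def2-TZVP//B3LYP-D3(BJ)/def2-SVP in the gas phase, in electronic energy, above the complex of the two partners.

How far apart are the two zeros? Take the level that supplied the geometries. Counted from the complex of the two partners the barrier in electronic energy at B3LYP-D3(BJ)/def2-SVP in the gas phase is 13.7 kcal/mol higher than counted from the separated molecules. The depth of the complex is no sharp number here: in a double-zeta basis close partners borrow each other's basis functions, and that lowers both the complex and the transition state by a few kcal/mol against the separated molecules.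

Now go back to the separated molecules and turn to the method. What does each level give? Keeping the structures of the saddle point and of the minima on both sides as B3LYP-D3(BJ)/def2-SVP gave them, the barrier in electronic energy above the separated molecules in the gas phase is 24.1 kcal/mol at B3LYP-D3(BJ)/def2-SVP, 31.7 kcal/mol at B3LYP/6-31G(d), 30.6 kcal/mol at M06-2X/def2-TZVP, 29.7 kcal/mol at ωB97X-D/def2-TZVP and 27.2 kcal/mol at ωB97M-V/def2-TZVP.

Set each one against the level of the geometries, and take them in turn. With B3LYP-D3(BJ)/def2-SVP as the reference, B3LYP/6-31G(d)//B3LYP-D3(BJ)/def2-SVP gives a barrier, counted from the separated molecules, that is 7.6 kcal/mol higher, in electronic energy in the gas phase. Next, with B3LYP-D3(BJ)/def2-SVP as the reference, M06-2X/def2-TZVP//B3LYP-D3(BJ)/def2-SVP gives a barrier, counted from the separated molecules, that is 6.5 kcal/mol higher, in electronic energy in the gas phase. And then, with B3LYP-D3(BJ)/def2-SVP as the reference, ωB97X-D/def2-TZVP//B3LYP-D3(BJ)/def2-SVP gives a barrier, counted from the separated molecules, that is 5.6 kcal/mol higher, in electronic energy in the gas phase.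

Where does the step lead? The step carries a reaction energy of 26.4 kcal/mol at ωB97M-V/def2-TZVP//B3LYP-D3(BJ)/def2-SVP in the gas phase, in electronic energy, between the minima at the two ends of the path. The path also has a reaction energy of 34.2 kcal/mol at B3LYP-D3(BJ)/def2-SVP in the gas phase, in electronic energy, between the minima at the two ends of the path.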